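The 1,3-dioxolan-2-yl member: `[BH3-:7][NH3+:1].C[C:6](CC1OCCO1)=[O:8]>>[BH2:7][NH2:1].C[C@@H:6](CC1OCCO1)[OH:8]`

The methoxycarbonyloxy member: `[BH3-:7][NH3+:1].COC(=O)OC[C:6](C)=[O:8]>>[BH2:7][NH2:1].COC(=O)OC[C@@H:6](C)[OH:8]`

The pair shown is made of two reactions of a single class: from left to right as drawn, a transfer of two hydrogens from an amine borane to a carbonyl group each time.

Same in both, worth writing down only once: the left-hand side is the amine borane `[BH3-:7][NH3+:1]` plus a ketone. In the amine borane, B7 is bonded to N1, H7 sits on B7 and H1 on N1, and the drawing puts a formal minus charge on B7 and a formal plus on N1. In the ketone, C6 is the carbonyl carbon and O8 the carbonyl oxygen. The right-hand side is `[BH2:7][NH2:1]`, drawn with no formal charges, plus a secondary alcohol. New on the right: H1-O8 and H7-C6. Gone from the left: H1-N1 and B7-H7. C6-O8 drops to a single bond.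

Now the one changed group. The 1,3-dioxolan-2-yl member carries a five-membered ring of three carbons and two oxygens, attached through the ring carbon between the two oxygens. The methoxycarbonyloxy member carries a methoxycarbonyloxy group instead, attached through an oxygen. On both sides of each reaction, the group hangs on the methylene carbon bonded to C6. That puts it not on C6 but on the carbon next to it.

Either member's reaction energy is a difference between the separate, relaxed molecules of the two sides: right-hand side less left-hand side; the four reaction energies are electronic energies, computed for the gas phase; the four numbers rest on the structures optimised at B3LYP-D3(BJ)/def2-SVP; which member has the lower, that is the more negative, reaction energy is said only for differences above 1.0 kcal/mol.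

The reaction energies at B3LYP-D3(BJ)/def2-SVP are -21.0 kcal/mol (the 1,3-dioxolan-2-yl member) and -22.1 kcal/mol (the methoxycarbonyloxy member): the methoxycarbonyloxy member is lower in reaction energy by 1.1 kcal/mol.

The 1,3-dioxolan-2-yl member has a reaction energy of -21.4 kcal/mol at ωB97M-V/def2-TZVP, the methoxycarbonyloxy member one of -22.9 kcal/mol; the difference comes to 1.5 kcal/mol, and the lower value belongs to the methoxycarbonyloxy member.

The difference, the methoxycarbonyloxy member's reaction energy less the 1,3-dioxolan-2-yl member's, is what a formal exchange would cost or give: the methoxycarbonyloxy member's reaction forwards together with the 1,3-dioxolan-2-yl member's backwards.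

Putting ωB97M-V/def2-TZVP in place of B3LYP-D3(BJ)/def2-SVP shifts the 1,3-dioxolan-2-yl member's reaction energy by -0.4 kcal/mol and the methoxycarbonyloxy member's by -0.8 kcal/mol; with its sign, the difference is -1.1 kcal/mol before and -1.5 kcal/mol after the change, 0.4 kcal/mol apart.

Within the class (271 counted pairs from 249 reactions), a pair's difference changes by a median of 0.5 kcal/mol, against 1.7 kcal/mol for a reaction energy alone, both as sizes; in eight pairs out of ten the change is 1.3 kcal/mol or less; 198 pairs can be ranked at B3LYP-D3(BJ)/def2-SVP, and at ωB97M-V/def2-TZVP the ranking is unchanged in 183, reversed in none and lost, as too close, in 15; this pair was itself counted.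

In the case of one more pair from this class, the difference at B3LYP-D3(BJ)/def2-SVP is kept as the estimate at ωB97M-V/def2-TZVP, with 1.3 kcal/mol either way covering eight cases out of ten; of the 198 ranked pairs the ranking survives in 183; single reaction energies are shifted at least twice as much, 1.7 kcal/mol against 0.5 kcal/mol in the median; agreement between the two settings is counted; the accuracy of either level is a separate matter.

Carried over unchanged, this pair's difference would be off by 0.4 kcal/mol, within the 1.3 kcal/mol allowed; the ranking is the same both times: the methoxycarbonyloxy member lies lower at B3LYP-D3(BJ)/def2-SVP and at ωB97M-V/def2-TZVP.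

How often such an estimate holds was counted on some computed cases of the class; for further cases it may hold less often.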